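Groups on the reacting atoms first, read straight off the drawing: `C/[N:4]=[C:3](\C)[O:1][C:8](=O)c1c(F)c(F)c(F)c(F)c1F>>C[N:4]([C:3](C)=[O:1])[C:8](=O)c1c(F)c(F)c(F)c(F)c1F`. As drawn, from left to right, this step is a Mumm rearrangement. A methyl group sits on N4, and a second methyl group sits on C3. C8 is a carbonyl carbon, and it carries a pentafluorophenyl group. The left-hand molecule is an isoimide: C3-N4 is drawn as a carbon-nitrogen double bond, and C3-O1 as a single bond. O1 is the link between C3 and C8, with a single bond to each. N4 and O1 are both attached to C3, with that one atom between them, and no bond joins N4 to C8 on this side. The right-hand molecule is an imide and an isomer of the left-hand one: N4 is the nitrogen that joins two carbonyl carbons, C3 and C8. C3 now belongs to an acetyl group, and C8 to a pentafluorobenzoyl group. Neither molecule carries a formal charge. Two drawn bonds differ at C8. N4-C8 forms, a new bond between the nitrogen and the carbonyl carbon that bears the pentafluorophenyl group. O1-C8 breaks, which takes the pentafluorobenzoyl group off O1. At C3 the bond types differ too. C3-O1 rises to a double bond, and O1 becomes the acetyl oxygen. C3-N4 drops to a single bond. A reaction energy here is the product side's energy less the reactant side's, taken between the reactant and the product, each at its lowest located minimum; throughout this class one molecule becomes another; the level is B3LYP-D3(BJ)/def2-SVP in the gas phase, for geometries and harmonic frequencies too; 298.15 K, every species an ideal gas at 1 atm. The electronic reaction energy of this step, -19.4 kcal/mol, becomes -18.2 kcal/mol in free energy: the correction amounts to +1.2 kcal/mol. The entropy term alone comes to +0.6 kcal/mol: as many molecules leave as entered, and what changes is mostly vibration; zero-point energy and thermal enthalpy make up the other +0.6 kcal/mol of the correction. Leaving the class aside and counting all 14,077 computed steps in which one molecule becomes another, none larger than 26 non-hydrogen atoms, the median of the corrections is 0.0 kcal/mol and four in five fall between -1.7 kcal/mol and +2.8 kcal/mol; where no class is known, nothing is added to the electronic reaction energy; keep a margin of 2.8 kcal/mol. Within the class, over 147 counted steps, the correction has its median at +1.7 kcal/mol; +1.0 kcal/mol to +2.3 kcal/mol holds four of five; this step lies inside that range. The finer rule puts the reaction energy in free energy of a further step of the class at its electronic reaction energy plus 1.7 kcal/mol, margin 0.7 kcal/mol (how far that range reaches from its median); it is the correction's spread that the margin measures: how accurate the reaction energy is at this level is another matter. Here the rule by the count of molecules leaves -19.4 kcal/mol as it stands, and the calculation gives -18.2 kcal/mol: a gap of 1.2 kcal/mol, inside that rule's margin of 2.8 kcal/mol. With the class known, -19.4 kcal/mol plus 1.7 kcal/mol comes to -17.7 kcal/mol, which leaves 0.5 kcal/mol to the computed -18.2 kcal/mol, inside the class's margin of 0.7 kcal/mol; on this step the class's rule is the closer of the two.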